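`CC(=O)[N-:4][N+:3](C)=[CH2:5].CCOC(=O)[C:1]#[CH:2]`

An acetyl group sits on N4, a methyl group on N3, and C5 is a bare methylene end, while C1 of the alkyne carries the ethyl ester group and C2 one hydrogen: `CC(=O)[N-:4][N+:3](C)=[CH2:5].CCOC(=O)[C:1]#[CH:2]>>CCOC(=O)[C:1]1=[CH:2][CH2:5][N:3](C)[N:4]1C(C)=O`. As drawn, from left to right, this step is a 1,3-dipolar cycloaddition of an azomethine imine to an alkyne. The azomethine imine on the left is an open chain of three reacting atoms: C5 is double-bonded to N3, N3 carries the formal positive charge and is singly bonded to N4, and N4 carries the formal negative charge. The alkyne is the second molecule, with a triple bond between C1 and C2. The product is one neutral molecule, with a five-membered ring that holds two nitrogen atoms side by side. Two bonds are new on that side. C5-C2 forms, joining the methylene carbon to the alkyne carbon with the hydrogen. N4-C1 forms, joining the acetyl-bearing nitrogen to the ester-bearing carbon. No atom leaves its partner. C5-N3 drops to a single bond, and C2-C1 drops to a double bond, the one double bond in the ring. N3 ends up with three single bonds, to its methyl group, to C5 and to N4. Both levels are run on one set of geometries, from B3LYP-D3(BJ)/def2-SVP; electronic energies in the gas phase are used throughout; reaction energies are differences between the separate, relaxed molecules of the two sides. For this step the calculation gives a reaction energy of -59.3 kcal/mol at B3LYP/def2-SVP and of -68.1 kcal/mol at B3LYP-D3(BJ)/def2-SVP: a shift of -8.8 kcal/mol. For this class (448 counted steps), the shift has a median of -8.1 kcal/mol, eight of ten from -9.6 kcal/mol to -6.9 kcal/mol; this step, one of those counted, lies inside that span. For a further step of this class, take 8.1 kcal/mol off the value at B3LYP/def2-SVP, and the result estimates that step's reaction energy at B3LYP-D3(BJ)/def2-SVP, allowing 1.5 kcal/mol, as far as that span reaches from the median; what the margin covers is the shift's spread among the counted steps, not the error of either level. On this step: -59.3 kcal/mol less 8.1 kcal/mol gives -67.4 kcal/mol, against -68.1 kcal/mol at B3LYP-D3(BJ)/def2-SVP; the two values lie 0.7 kcal/mol apart, inside the margin; taken over unchanged, the value at B3LYP/def2-SVP would lie 8.8 kcal/mol from the one at B3LYP-D3(BJ)/def2-SVP.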